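The bonds to be made and broken in `C[N+:2](C)([CH2:5][CH3:7])[CH-:3][c:8]1cccc(C#N)c1>>[CH2:7]=[CH2:5].C[N:2](C)[CH2:3][c:8]1cccc(C#N)c1` are H7-C3, which forms, and H7-C7 and C5-N2, which break. The step drawn here, read from left to right, is an alpha',beta elimination of a free ammonium ylide over five centres, the ylide carbon taking the beta hydrogen, giving an alkene and a tertiary amine. The reactant `[CH3:7][CH2:5][N+:2](C)(C)[CH-:3][c:8]1cccc(C#N)c1` carries a formal positive charge on N2 and a formal negative charge on C3, the carbon bonded to it. N2 also bears two methyl groups and an ethyl group attached through C5. C3 bears one hydrogen and the ring carbon C8 of a benzene ring, on which a cyano group stands meta to C8. C7 is the methyl end of the ethyl group and carries three hydrogens, one of them H7. In ethene `[CH2:7]=[CH2:5]`, C7-C5 rises to a double bond, and C5 and C7 each bear two hydrogens. In the tertiary amine `C[N:2](C)[CH2:3][c:8]1cccc(C#N)c1`, N2 has three carbon substituents and no formal charge. C3 is now a methylene carbon between N2 and C8, bearing the former H7 and no formal charge. Both barriers are electronic energies in the gas phase, counted from the reactant at its lowest located minimum, on geometries from B3LYP-D3(BJ)/def2-SVP. The barrier of this step: 11.6 kcal/mol at B3LYP/def2-SVP; 11.5 kcal/mol at B3LYP-D3(BJ)/def2-SVP; the move, -0.1 kcal/mol. That move has a median of 0.0 kcal/mol in its class (35 steps computed alike) and runs from -0.2 kcal/mol to +0.6 kcal/mol in eight of ten: this step lies inside that span. The class's median move, 0.0 kcal/mol, is slight, and the allowance is what counts; the class's median added to the barrier at B3LYP/def2-SVP estimates the barrier at B3LYP-D3(BJ)/def2-SVP for a next step computed alike, 0.6 kcal/mol being the allowance: among the steps counted the allowance covered eight of ten or more. Taken as it is, this step's barrier at B3LYP/def2-SVP misses the one at B3LYP-D3(BJ)/def2-SVP by 0.1 kcal/mol; once the median is added the distance is 0.1 kcal/mol (the sum: 11.6 kcal/mol): within the allowance. The 35 steps counted include this step. With the geometries unchanged, a better level, ωB97M-V/def2-TZVP, gives this step a barrier of 21.0 kcal/mol.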